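The bonds that have to be made and broken carry their atom labels in `C[C@H:2](c1ccco1)[c:9]1[n:4][o:6][c:8](=O)[o:7]1>>C[C@H:2](c1ccco1)[N:4]=[C:9]=[O:7].O=[C:8]=[O:6]`. The step drawn here, read from left to right, is a loss of carbon dioxide from a dioxazolone to an isocyanate (the Lossen type). On the left stands a single molecule, a dioxazolone: a five-membered ring of one nitrogen, two oxygens and two carbons, one of those carbons being a carbonyl carbon. The other ring carbon carries a side chain, whose stereocentre bears a methyl group, a hydrogen and a furan ring joined through the carbon next to the furan oxygen. In the labels, C8 is the carbonyl carbon of the ring, C9 the ring carbon with the side chain, and C2 the stereocentre. On the right stand two molecules. One is the isocyanate, where N4, C9 and O7 form a chain of two double bonds on C2. The other is carbon dioxide, built from C8, O6 and the carbonyl oxygen of the dioxazolone. The new bond on the product side is C2-N4. Three bonds are gone: C2-C9, which tied the side chain to the ring, and the ring bonds N4-O6 and C8-O7. O6-C8 rises to a double bond, and C9-O7 rises to a double bond as well. In the drawn configuration at C2, N4 takes the position of C9. The level is B3LYP-D3(BJ)/def2-SVP in the gas phase, for geometries and harmonic frequencies too; the class is one in which one molecule becomes two; each reaction energy is the difference between the separate, relaxed molecules of the two sides: what the product side has, less what the reactant side has. For this step the calculation gives a reaction energy of -40.7 kcal/mol in electronic energy and of -43.2 kcal/mol with zero-point energy: its correction is -2.5 kcal/mol. The correction is a change in zero-point energy, the energy that every vibration keeps even at absolute zero: one molecule ends as two, so some vibrations have turned into free motion, and the product side holds less zero-point energy. Across all classes, over 8,144 computed steps in which one molecule becomes two (none larger than 24 non-hydrogen atoms), the corrections centre on a median of -3.8 kcal/mol, with four in five between -5.0 kcal/mol and -2.4 kcal/mol; a step of an unknown class can go by this: take 3.8 kcal/mol off its electronic reaction energy, give or take 1.4 kcal/mol. In this one class 256 steps are counted: median correction -2.6 kcal/mol, four fifths of them between -2.8 kcal/mol and -2.5 kcal/mol; the step told here stands at the upper end of that range. For a further step of the class: take 2.6 kcal/mol off its electronic reaction energy to obtain the one with zero-point energy; margin 0.2 kcal/mol, as far as that range reaches from the median; the margins told here describe the correction's spread, not the reaction energy's accuracy. This step by the coarser rule: -44.5 kcal/mol, against -43.2 kcal/mol from the calculation, a gap of 1.3 kcal/mol, inside that rule's margin of 1.4 kcal/mol. The class's rule yields -40.7 kcal/mol less 2.6 kcal/mol, that is -43.3 kcal/mol, and leaves 0.1 kcal/mol to the computed -43.2 kcal/mol: inside the class's margin of 0.2 kcal/mol; the nearer estimate is the class's.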